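What is the barrier for `O=C1CC[N+:5](=[CH2:8])[N-:2]1.CC(=O)OC[C:3]#[C:6]C>>CC(=O)OC[C:3]1=[C:6](C)[N:2]2C(=O)CC[N:5]2[CH2:8]1`, and what does its transition state look like?

The forecaster's first thought on seeing these two structures was that the methylene carbon C8 should be the electrophilic end of the iminium, and that the anionic nitrogen N2 should be the nucleophilic end. Before we follow that thought, let us read the drawing together.

In the first molecule, C8 is doubly bonded to N5, which carries the positive charge. N2 carries the negative charge, is bonded to N5, and sits next to the carbonyl carbon in a five-membered ring. In the second molecule, C3 and C6 are joined by a triple bond. C3 bears the acetoxymethyl group and C6 bears a methyl group. Two bonds form, C8-C3 and N2-C6. C8-N5 drops to a single bond, and the triple bond becomes a double bond. The product is two five-membered rings that share the nitrogen-nitrogen bond.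

As drawn, from left to right, this step is a 1,3-dipolar cycloaddition of an azomethine imine to an alkyne.

Partner A is `[CH2:8]=[N+:5]1CCC(=O)[N-:2]1`, which bears N2, N5 and C8, and partner B is `C[C:6]#[C:3]COC(C)=O`, which bears C3 and C6.

Now back to the forecaster, starting with the barrier. The forecaster judged that neither group on the alkyne would conjugate strongly with the triple bond. It reasoned that the alkyne must bend away from linear and that the dipole must bend as well. It concluded that the climb should stay passable, since the dipole would be a good partner and the methylene end would be open.

Next comes the geometry. The forecaster expected both forming bonds to be long at the saddle point. C8-C3 should be the shorter of the two, since C8 would be open to approach. N2-C6 should stay the longer, since it would form at the nitrogen next to the carbonyl and at the methyl-bearing carbon. Turning a triple bond into ring single bonds and a double bond should be strongly exothermic. The forecaster concluded that the transition state would be early and would resemble the reactants more than the product.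

Now we can put the structures to the calculation, one question at a time. The setting, unless another is named: electronic energy, ωB97M-V/def2-TZVP//B3LYP-D3(BJ)/def2-SVP, the gas phase, with a barrier measured from the separated molecules. The path has a single stage.

How high is that climb? The barrier in electronic energy above the separated molecules in the gas phase, always with the saddle point and the minima on both sides as optimised at B3LYP-D3(BJ)/def2-SVP, comes to 9.2 kcal/mol at M06-2X/def2-TZVP, 5.8 kcal/mol at PBE0-D3(BJ)/def2-TZVP, 4.6 kcal/mol at ωB97X-D/def2-SVP and 7.6 kcal/mol at ωB97M-V/def2-TZVP. The blind forecast of 20.0 kcal/mol for the barrier in electronic energy above the separated molecules at ωB97M-V/def2-TZVP//B3LYP-D3(BJ)/def2-SVP in the gas phase lies 12.4 kcal/mol over the calculated value. The step as a whole comes to a -61.7 kcal/mol reaction energy between the separate, relaxed molecules of the two sides, in electronic energy at ωB97M-V/def2-TZVP//B3LYP-D3(BJ)/def2-SVP in the gas phase.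

What pays for the climb? Start with the cost of deforming each molecule into its saddle-point shape. The electronic distortion energy of partner A at B3LYP-D3(BJ)/def2-SVP in the gas phase, 12.3 kcal/mol, is smaller than that of partner B, 13.6 kcal/mol. Against this cost stands an electronic interaction energy of -24.0 kcal/mol between the two distorted partners at the transition state at B3LYP-D3(BJ)/def2-SVP in the gas phase.

Now look at the frontier orbitals of the two partners. Partner B has the HOMO of partner B at -7.1 eV at B3LYP-D3(BJ)/def2-SVP, and partner A has the LUMO of partner A at -1.7 eV at B3LYP-D3(BJ)/def2-SVP. In the other pairing, partner A has the HOMO of partner A at -6.2 eV at B3LYP-D3(BJ)/def2-SVP, and partner B has the LUMO of partner B at 0.2 eV at B3LYP-D3(BJ)/def2-SVP. The gap from the HOMO of partner B to the LUMO of partner A at B3LYP-D3(BJ)/def2-SVP, 5.4 eV, is smaller than the gap from the HOMO of partner A to the LUMO of partner B at B3LYP-D3(BJ)/def2-SVP, 6.5 eV.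

With the energies in place, we come to the structure itself. The optimised saddle point has a C8-C3 distance of 2.12 Å at the transition state. The forecast of 2.20 Å for C8-C3 is 0.08 Å longer than the calculated value and counts as a hit. The other new contact is an N2-C6 distance of 2.38 Å. The forecast of 2.45 Å for N2-C6 is 0.07 Å longer than the calculated value and counts as a hit. The path ends with a C8-C3 distance of 1.52 Å at the product end of the path and an N2-C6 distance of 1.39 Å.

Distances are one measure, and bond orders are another. The charges are IAO charges and the bond orders are of Wiberg's kind, in the IAO basis, at B3LYP-D3(BJ)/def2-SVP. The two forming bonds carry a C8-C3 bond order of 0.37 at the transition state and an N2-C6 bond order of 0.22. The bonds already present in the reactants show a C8-N5 bond order of 1.39 and a C3-C6 bond order of 2.41. Along the path N2-C6 lags behind C8-C3.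

How far has each new bond come at the saddle point? C8-C3 has made 36% of its change in bond order at the transition state, and N2-C6 has made 20% of its change in bond order. The two forming bonds have made 28% of their change in bond order on average. The blind forecast that the transition state would be early holds: the saddle point is early.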